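`C[Si](C)(C)[C@H:5]1[C:6](=O)[CH:3]=[C:4]1C(F)F>>C[Si](C)(C)/[CH:5]=[C:4](/C(F)F)[CH:3]=[C:6]=O`

`COC[C:4]1=[CH:3][C:6](=O)[C@H:5]1[Si](C)(C)C>>COC/[C:4]([CH:3]=[C:6]=O)=[CH:5]/[Si](C)(C)C`

Each of the two reactions drawn here, read from left to right, is an electrocyclic ring opening of a cyclobutenone to a vinylketene.

Same core in the difluoromethyl member and the methoxymethyl member: each reactant is a cyclobutenone, a four-membered carbon ring with one ketone and one ring double bond. Atom by atom, C6 is the carbonyl carbon, bonded to C3 and C5 in the ring. C3 carries a hydrogen and is double-bonded to C4. C5 is the saturated ring carbon, with a hydrogen and a trimethylsilyl group on it, and C4-C5 is a single bond that completes the ring.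

In both reactions one bond breaks, C6-C5, and no bond forms between atoms that were apart. In the same step, C3-C4 drops to a single bond, C4-C5 rises to a double bond and C6-C3 rises to a double bond.

The one group that is changed sits on C4: difluoromethyl in the difluoromethyl member, methoxymethyl in the methoxymethyl member. C4 is an atom whose two ring bonds both change order, and it is bonded to C5, one end of the breaking bond.

Each product is an open-chain vinylketene: C5 is double-bonded to C4, C4 is joined to C3, and C3 is double-bonded to C6, which keeps its oxygen.

The kind of energy and the medium stay the same throughout: electronic energy, in the gas phase; a gap is called only where it is larger than 1.0 kcal/mol; a barrier means, for both members, the height above the reactant at its lowest located minimum; each structure is the one optimised at B3LYP-D3(BJ)/def2-SVP, whatever the level of its energy.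

For the difluoromethyl member the barrier at B3LYP-D3(BJ)/def2-SVP is 23.9 kcal/mol, for the methoxymethyl member it is 21.7 kcal/mol, a gap of 2.2 kcal/mol with the methoxymethyl member as the lower.

At ωB97M-V/def2-TZVP the barrier is 25.8 kcal/mol for the difluoromethyl member and 23.2 kcal/mol for the methoxymethyl member; the methoxymethyl member's is the lower by 2.6 kcal/mol.

From B3LYP-D3(BJ)/def2-SVP to ωB97M-V/def2-TZVP the difluoromethyl member's barrier moves by +1.9 kcal/mol and the methoxymethyl member's by +1.5 kcal/mol; the gap between the two, counted as the methoxymethyl member's barrier less the difluoromethyl member's, changes from -2.2 kcal/mol to -2.6 kcal/mol, by 0.4 kcal/mol.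

For the 350 pairs counted in this class, which 307 reactions make up, by size, the median move is 3.1 kcal/mol for a barrier and 0.5 kcal/mol for a gap, and eight gaps of ten move by 0.9 kcal/mol or less; the order that is called at B3LYP-D3(BJ)/def2-SVP, in 237 pairs, stands at ωB97M-V/def2-TZVP in 192, is turned round in none and is too close to call in 45; this pair is one of those counted.

With a further pair of the class in view, the gap at ωB97M-V/def2-TZVP is estimated as the gap at B3LYP-D3(BJ)/def2-SVP, plus or minus 0.9 kcal/mol in eight cases of ten; the barriers themselves move at least twice as far: 3.1 kcal/mol in the median against 0.5 kcal/mol; none of these numbers says how accurate either level is.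

The gap of this pair moves by 0.4 kcal/mol, which lies within the 0.9 kcal/mol that covers eight cases of ten; and the order stands: the lower barrier is the methoxymethyl member's at B3LYP-D3(BJ)/def2-SVP and at ωB97M-V/def2-TZVP.

How often such an estimate holds was counted on some computed cases of the class; for further cases it may hold less often.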